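What does the drawing fix before any energy is asked for? The reaction as drawn is `C[C:4](=O)[O:3]/[CH:2]=[N:8]/CC#N>>C[C:4](=O)[N:8](CC#N)[CH:2]=[O:3]`. On the left, O3 carries the acetyl group through its carbonyl carbon C4. O3 is also joined to C2, a carbon with one hydrogen and a double bond to N8, and N8 carries the cyanomethyl group. On the right, the acetyl group stands on N8, and C2 is a formyl carbon with O3 as its carbonyl oxygen. So the N8-C4 bond forms and the O3-C4 bond breaks, C2-O3 rises to a double bond, and C2-N8 drops to a single bond. The step drawn here, read from left to right, is a Mumm rearrangement.

How steep should the climb be? The forecaster reasoned that N8 must reach C4 through a small cyclic transition state with poor orbital alignment. It reasoned that the cyanomethyl group would draw electron density from N8 and, mistakenly, that conjugation through C2 would dampen its nucleophilicity; in fact the lone pair of N8 lies outside the reactant's π system. On that reasoning, both effects should make the climb steep. And where should the step end? The forecaster argued that amide-type conjugation at N8 should beat ester conjugation and that the new carbonyl at C2 should outweigh the lost carbon-nitrogen double bond. It reasoned that the cyanomethyl group and two carbonyls competing for one nitrogen lone pair would offset part of this gain. The product should therefore lie moderately below the reactant.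

Before any energy, what has to be agreed? Barriers are counted from the reactant at its lowest located minimum; unless something else is named they are given in electronic energy, in the gas phase, at ωB97M-V/def2-TZVP//B3LYP-D3(BJ)/def2-SVP. The saddle point then comes with a barrier of 25.2 kcal/mol in electronic energy above the reactant at its lowest located minimum at ωB97M-V/def2-TZVP//B3LYP-D3(BJ)/def2-SVP in the gas phase. The blind forecast of 33.0 kcal/mol for the barrier in electronic energy above the reactant at its lowest located minimum at ωB97M-V/def2-TZVP//B3LYP-D3(BJ)/def2-SVP in the gas phase was 7.8 kcal/mol too high.

Does that count depend on where it starts? A second starting point yields a barrier of 20.8 kcal/mol in electronic energy above the minimum at the reactant end of the path at ωB97M-V/def2-TZVP//B3LYP-D3(BJ)/def2-SVP in the gas phase.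

And how much rests on the method applied to the same structures? On the geometries optimised at B3LYP-D3(BJ)/def2-SVP, the saddle point's and those of the minima on both sides, the barrier in electronic energy above the reactant at its lowest located minimum in the gas phase comes to 22.9 kcal/mol at B3LYP-D3(BJ)/def2-SVP, 25.0 kcal/mol at B3LYP/6-31G(d), 27.0 kcal/mol at M06-2X/6-311+G(d,p) and 25.2 kcal/mol at ωB97M-V/def2-TZVP. Taking the shifts one at a time, in electronic energy in the gas phase, the change from B3LYP-D3(BJ)/def2-SVP to B3LYP/6-31G(d)//B3LYP-D3(BJ)/def2-SVP raises the barrier, counted from the reactant at its lowest located minimum, by 2.1 kcal/mol. Next, in electronic energy in the gas phase, the change from B3LYP-D3(BJ)/def2-SVP to M06-2X/6-311+G(d,p)//B3LYP-D3(BJ)/def2-SVP raises the barrier, counted from the reactant at its lowest located minimum, by 4.1 kcal/mol.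

Does a continuum solvent move the saddle point? Going from the gas phase to a conductor-like polarizable continuum model of acetonitrile at B3LYP-D3(BJ)/def2-SVP, in electronic energy, moves the barrier, counted from the reactant at its lowest located minimum, by 0.1 kcal/mol, which counts as about the same, and going from the gas phase to the SMD (solvation model based on density) continuum model of acetonitrile at B3LYP-D3(BJ)/def2-SVP, in electronic energy, moves the barrier, counted from the reactant at its lowest located minimum, by 0.6 kcal/mol, which counts as about the same. Then the second solvent: going from the gas phase to a conductor-like polarizable continuum model of toluene at B3LYP-D3(BJ)/def2-SVP, in electronic energy, moves the barrier, counted from the reactant at its lowest located minimum, by 0.1 kcal/mol, which counts as about the same, and going from the gas phase to the SMD (solvation model based on density) continuum model of toluene at B3LYP-D3(BJ)/def2-SVP, in electronic energy, lowers the barrier, counted from the reactant at its lowest located minimum, by 1.2 kcal/mol.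

Where, finally, does the step lead? The step ends with a reaction energy of -17.0 kcal/mol in electronic energy between the minima at the two ends of the path at ωB97M-V/def2-TZVP//B3LYP-D3(BJ)/def2-SVP in the gas phase. It also carries a reaction energy of -20.3 kcal/mol in electronic energy between the minima at the two ends of the path at B3LYP-D3(BJ)/def2-SVP in the gas phase. The calculation adds a reaction energy of -14.9 kcal/mol in electronic energy between the separate, relaxed molecules of the two sides at ωB97M-V/def2-TZVP//B3LYP-D3(BJ)/def2-SVP in the gas phase. The blind forecast of -17.0 kcal/mol for the reaction energy in electronic energy between the separate, relaxed molecules of the two sides at ωB97M-V/def2-TZVP//B3LYP-D3(BJ)/def2-SVP in the gas phase was 2.1 kcal/mol too low.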